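Given the step `Brc1ccc(/[CH:6]=[CH:7]\[CH2:9][SiH3:5])cc1>>Brc1ccc([C@H:6]([SiH3:5])[CH:7]=[CH2:9])cc1`, which bonds change between which atoms, and what barrier belongs to it?

As drawn, the reactant `[SiH3:5][CH2:9]/[CH:7]=[CH:6]\c1ccc(Br)cc1` has a para-bromophenyl ring and one hydrogen on C6, one hydrogen on C7, and two hydrogens and a silyl group on C9. C6 and C7 are the two carbons of the double bond C7-C6, and C9 is bonded to C7. The ring and C9 stand cis across that double bond. The silyl group is Si5 with its three hydrogens, and its one bond to carbon runs to C9. The bromine stands para to the ring carbon that bears C6.

The step drawn here, read from left to right, is a 1,3-silyl shift of an allylsilane.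

Three carbons and one silicon are the reacting atoms: C6, C7, C9 and Si5. C7 lies between the two carbons that exchange the silicon. Si5-C9 breaks and Si5-C6 forms, and in the same step C7-C6 drops to a single bond while C9-C7 rises to a double bond. The silyl group keeps its three hydrogens throughout, and the para-bromophenyl ring stays on C6 with its bromine in place. Both sides of the arrow hold the same atoms, and the step is an isomerisation of one molecule. New in the product `[CH2:9]=[CH:7][C@@H:6]([SiH3:5])c1ccc(Br)cc1` are the bond from silicon to C6 and the double bond C9-C7: C6 now bears the ring, the silyl group and one hydrogen, and is a stereocentre drawn with one configuration, while C9 is a methylene end.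

Gas phase, electronic energies, barriers from the reactant at its lowest located minimum; the geometries come from B3LYP-D3(BJ)/def2-SVP. At B3LYP-D3(BJ)/def2-SVP this step's barrier is 48.3 kcal/mol, at B3LYP-D3(BJ)/def2-TZVP 46.9 kcal/mol: a move by -1.4 kcal/mol. The class's own record, 138 steps computed alike: a median move of -1.3 kcal/mol, eight of ten from -1.6 kcal/mol to -0.9 kcal/mol: this step lies inside that span. The barrier at B3LYP-D3(BJ)/def2-SVP with the class's median added came within 0.4 kcal/mol of the barrier at B3LYP-D3(BJ)/def2-TZVP in eight of ten or more of these steps: allow for as much on a next step of the class. For this step too the sum came within the allowance: 47.0 kcal/mol, 0.1 kcal/mol from its barrier at B3LYP-D3(BJ)/def2-TZVP; taken as it is, the barrier at B3LYP-D3(BJ)/def2-SVP misses that at B3LYP-D3(BJ)/def2-TZVP by 1.4 kcal/mol; this step is itself among the 138 steps counted.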